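Let us read the groups off the drawing: `[CH:3](=[CH2:6])CN(c1[c:7]c2c3c(n(C)c2cc1)nc1ccccc1c3C)C(=O)[C@H]1NCCC1>>c12c(c3c(n2C)ccc2N(C([C@@H]4CCCN4)=O)C[C@H:3]([c:7]32)[CH2:6])c(C)c2ccccc2n1`. C7 is the aryl carbon that carries the radical. It sits between a ring-fusion carbon and the carbon bearing the amide nitrogen. That nitrogen carries the allyl group, whose internal carbon C3 is doubly bonded to the terminal carbon C6, and it also carries the carbonyl group of a proline unit. Comparing the two drawings, we see that C3-C7 forms and C6-C3 falls to a single bond, and C6 carries the radical in the product. The step is a closure of a five-membered ring by an aryl radical onto an allyl group.

What would we expect from these structures alone? The forecaster reasoned that an aryl sigma radical is very reactive, with its unpaired electron in a high-energy in-plane orbital. It reasoned that a strong carbon-carbon sigma bond replacing a weak pi bond should give an early transition state and hold the intrinsic barrier down. The forecaster judged that bringing the alkene over the radical orbital should cost something against the planar amide nitrogen. It also expected the methyl group of the fused quinoline unit to meet the growing substituent at C7. It expected the first cost to be modest and the second to be limited by the early geometry. An early transition state should leave the forming bond long.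

Now we look at the transition state. The computed structure shows C3-C7 at 2.23 Å at the saddle, next to C6-C3 measuring 1.35 Å at the saddle. For the new bond, the product has a C3-C7 distance of 1.52 Å in the path's last minimum. For the other bond, we put up C6-C3 measuring 1.32 Å at the path's reactant end and C6-C3 measuring 1.48 Å at the path's product end. The blind guess of 2.30 Å for C3-C7 in the transition state is 0.07 Å longer than the calculated value.

How high is the climb? For the energies, the scale is gas-phase electronic energy, from the reactant-side minimum. The origin of the energies and structures is OrbMol v2, which is a neural network potential. The calculation finds a 5.1 kcal/mol barrier. The blind forecast of 6.5 kcal/mol for the barrier lies 1.4 kcal/mol over the calculated value. The energy balance of the step is a -27.1 kcal/mol reaction energy, between the minima at either end. The path was followed from one initial conformer. The potential stands in for ωB97M-V with def2-TZVPD.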